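Which bonds have to be made and broken in `C[C:6]#[N+:7][C-:2](c1ccccc1F)[CH:3]=[CH2:1]>>C[C:6]1=[N:7][C:2](c2ccccc2F)=[CH:3][CH2:1]1`, and what stands on each side of it?

C6-C1 is the one bond to be made, and no atom loses a partner outright. C6 and C1 stand at the two ends of a five-atom chain: C6, N7, C2, C3, C1.

The step drawn here, read from left to right, is a 1,5-electrocyclisation of a C-vinyl nitrile ylide.

On the left, `[CH2:1]=[CH:3][C-:2]([N+:7]#[C:6]C)c1ccccc1F` is an open chain with two formal charges, a plus on N7 and a minus on C2. C6 is bonded to N7 by a triple bond and carries a methyl group. C2 carries an ortho-fluorophenyl group and links N7 to the vinyl group, whose terminal carbon C1 is a methylene end joined to C3 by a double bond. On the right, `C[C:6]1=[N:7][C:2](c2ccccc2F)=[CH:3][CH2:1]1` is a neutral five-membered ring made of N7 and four carbons, with both formal charges gone. C6-C1 is the new bond that closes this ring. C6-N7 is drawn as a double bond on this side, C3-C1 drops to a single bond, and C2-C3 rises to a double bond. C1 is now a ring methylene group between C3 and C6.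

Each reaction energy is taken between the reactant and the product, each at its lowest located minimum; one set of geometries, optimised at B3LYP-D3(BJ)/def2-SVP, serves both levels; the comparison is of electronic energies in the gas phase.

The reaction energy of this step is -45.0 kcal/mol at B3LYP-D3(BJ)/def2-SVP, -43.7 kcal/mol at B3LYP-D3(BJ)/def2-TZVP, a shift of +1.3 kcal/mol.

Within the class, over 99 counted steps, the median shift is +1.2 kcal/mol and eight of ten fall between +0.6 kcal/mol and +1.9 kcal/mol; this step, one of those counted, lies inside that span.

As to a further step of the class, its reaction energy at B3LYP-D3(BJ)/def2-SVP plus 1.2 kcal/mol stands for the one at B3LYP-D3(BJ)/def2-TZVP; 0.7 kcal/mol is the margin, that span's farthest reach from its median; it is the shift's spread that the margin measures: how near either level comes to the true value is another matter.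

Worked on this step, -45.0 kcal/mol plus 1.2 kcal/mol makes -43.8 kcal/mol; at B3LYP-D3(BJ)/def2-TZVP the calculation gives -43.7 kcal/mol, a gap of 0.1 kcal/mol, inside the margin. On the same geometries the more reliable ωB97M-V/def2-TZVP gives this step a reaction energy of -53.9 kcal/mol.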